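What has to be made and broken when `O=[C:4]1[CH:5]=[C:9](c2ccccc2)[C@H:1]1C1OCCO1>>O=[C:4]=[CH:5]/[C:9](c1ccccc1)=[CH:1]/C1OCCO1` is read from left to right?

As drawn, from left to right, this step is an electrocyclic ring opening of a cyclobutenone to a vinylketene.

One bond breaks: C4-C1, the ring bond between the carbonyl carbon and the saturated ring carbon. No new pair of atoms becomes bonded. The other three changes are changes of order between atoms that are already joined: C4-C5 rises to a double bond, C9-C1 rises to a double bond, and C5-C9 drops to a single bond.

Now look at what sits on those atoms in the reactant. Its four-membered ring runs from C4 to C5, on to C9 and C1, and back to C4, and all four ring atoms are carbon. C4 carries the carbonyl oxygen. C5 bears one hydrogen. C9 bears the phenyl group. C1 bears one hydrogen and a dioxolane ring, a five-membered ring with two oxygens, attached through the carbon that stands between those oxygens. C1 is the one stereocentre drawn in the reactant. None of the bonds inside the phenyl group or the dioxolane ring stands among the four that change, and the carbonyl oxygen stays double-bonded to C4.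

In the product the four-membered ring is gone, and an open chain of C4, C5, C9 and C1 stands in its place. C4 now bears two double bonds, one to its oxygen and one to C5, and this is the ketene end of the molecule. C9 and C1 share the new alkene, and the stereocentre at C1 is gone. That alkene is drawn with a defined geometry: C5 and the dioxolane ring stand trans across it, and the phenyl group and the dioxolane ring stand cis.

Counted from the reactant at its lowest located minimum; in this class one molecule passes through the saddle point; all at B3LYP-D3(BJ)/def2-SVP, geometries and harmonic frequencies too, as an ideal gas at 298.15 K and 1 atm. From electronic to Gibbs free energy a barrier adds three changes: zero-point energy, thermal enthalpy, and entropy times minus the temperature. The barrier goes from 26.6 kcal/mol in electronic energy to 24.9 kcal/mol in free energy: by -1.7 kcal/mol. 606 reactions of the class are counted: their median correction is -1.8 kcal/mol, and four of five run from -2.4 kcal/mol to -1.3 kcal/mol; here it lies inside that range. A margin of 0.6 kcal/mol around the electronic barrier less 1.8 kcal/mol took in at least four in five of these reactions: keep it for a further reaction. Here: 26.6 kcal/mol less 1.8 kcal/mol leaves 24.8 kcal/mol, against 24.9 kcal/mol computed: 0.1 kcal/mol apart, inside the margin.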